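The ring of atoms in which the bonds change is the place to start, and the step that closes it is drawn as `[CH2:8]=[N+:7]=[N-:9].C[C:3](C=O)=[CH2:5]>>C[C@@:3]1(C=O)[N:9]=[N:7][CH2:8][CH2:5]1`. At the saddle point that ring holds five reacting atoms, and going round it they are C8, N7, N9, C3 and C5. The step drawn here, read from left to right, is a 1,3-dipolar cycloaddition of a diazo compound to an alkene.

What are the two partners? One is diazomethane, `[CH2:8]=[N+:7]=[N-:9]`, an open chain of three heavy atoms. C8 is a methylene carbon with two hydrogens, double-bonded to N7. N7 is the middle nitrogen, with a formal plus charge, and it is double-bonded in turn to N9, the end nitrogen, with a formal minus charge. The other partner is methacrolein, `[CH2:5]=[C:3](C)C=O`, whose carbon-carbon double bond runs between C5 and C3.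

What do the reacting atoms bear? C5 is a methylene end and carries two hydrogens. C3 carries no hydrogen at all: beside C5, its neighbours are a methyl group and a formyl group. The carbon of that formyl group is bonded directly to C3, so its carbon-oxygen double bond stands one single bond away from the double bond between C3 and C5. C8 carries its two hydrogens and no other group, and neither N7 nor N9 bears any hydrogen or substituent.

Which bonds are new? Two bonds form: C8-C5 joins the methylene end of the diazo compound to the methylene end of the alkene, and N9-C3 joins the end nitrogen to the carbon that bears the methyl and formyl groups.

What becomes of the bonds already there? None of them breaks. C8-N7 drops to a single bond, and C5-C3 drops to a single bond. N7-N9 is drawn as a double bond on both sides of the arrow.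

What stands at the end? The product is `C[C@@:3]1(C=O)[N:9]=[N:7][CH2:8][CH2:5]1`, a five-membered ring with the two nitrogens side by side. C3 is bonded to N9 and C5 within the ring and keeps its methyl and formyl groups outside it. C8 and C5 are now two neighbouring methylene groups. The formal charges on N7 and N9 are gone.

At B3LYP-D3(BJ)/def2-SVP in the gas phase: electronic energies, counted from the complex of the two partners; a bond's progress is the share made of its change in Wiberg bond order between the path's two ends. This step's barrier is 11.0 kcal/mol and its reaction energy -26.5 kcal/mol. The saddle point in numbers: C8-C5 2.15 Å (bond order 0.39) and N9-C3 2.54 Å (bond order 0.17).

At the saddle point the two forming bonds have come 29% of their way on the mean; its class, 657 steps computed alike, has a median of 34%, with eight of ten from 27% to 39%: this step lies inside that span. Up to a reaction energy of -23.3 kcal/mol, their median, these steps make up the more downhill half, with saddle points at a median of 32%; the other half at 37%: in this class the bonds have come less far at the saddle points of the more downhill steps; this step is of the more downhill half. Its class beside two others computed alike, in the order of their median reaction energies; each gives that median and the median of how far the bonds have come at the saddle points: a Diels-Alder reaction, 3,848 steps: -34.9 kcal/mol, 35%; this step's class, 657 steps: -23.3 kcal/mol, 34%; a loss of dihydrogen from a five-membered ring (a 1,4-elimination across the ring), 128 steps: +10.1 kcal/mol, 47%. Within 7 points of the median of this step's class: there lie eight of ten or more of its steps, and so much a next step of the class has to allow for; less far the more downhill that next step is. For steps of this kind the more reliable ωB97M-V/def2-TZVP puts the reaction energy about 8 kcal/mol lower than B3LYP-D3(BJ)/def2-SVP does, which would make it about -34 kcal/mol for this step. At ωB97M-V/def2-TZVP the median reaction energy for this step's class would be about -31 kcal/mol in place of -23.3 kcal/mol.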